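`CC(=O)C1(C)CC[C:9](=[O+:5][O-:7])CC1`

The carbon that reacts, C9, is a member of a six-membered carbon ring, and a methylene group stands on each side of it in that ring. Outside the ring, C9 carries O5 by a double bond and O5 carries O7 by a single bond; O5 has the formal plus charge and O7 the formal minus charge. Three ring bonds from C9, in either direction, stands a quaternary carbon with a methyl group and an acetyl group. The reaction as drawn is `CC(=O)C1(C)CC[C:9](=[O+:5][O-:7])CC1>>CC(=O)C1(C)CC[C:9]2(CC1)[O:5][O:7]2`. As drawn, from left to right, this step is a closure of a carbonyl oxide to a dioxirane. One new bond is drawn: C9-O7 forms, between C9 and the oxygen with the formal minus charge. C9-O5 drops to a single bond. New in the product is a three-membered ring of C9, O5 and O7, which shares C9 with the six-membered ring; C9 now bears two oxygens and two methylene carbons, and O5 and O7 each have two single bonds and no formal charge. Measured from the reactant at its lowest located minimum, the two barriers share one level, B3LYP-D3(BJ)/def2-SVP in the gas phase, which also gave geometries and harmonic frequencies; in this class one molecule passes through the saddle point. To the electronic barrier is added the change in zero-point energy, the energy that a molecule's vibrations keep even at absolute zero. This step's barrier is 24.4 kcal/mol in electronic energy and 23.8 kcal/mol with zero-point energy: a correction of -0.6 kcal/mol. Over 32 counted steps of the class: a median correction of -0.9 kcal/mol, -1.4 kcal/mol to -0.7 kcal/mol for four in five; this step's correction lies over that range. For a further step of the class: its electronic barrier less 0.9 kcal/mol, margin 0.5 kcal/mol: enough in at least four of five counted steps. Applied here the rule yields 23.5 kcal/mol, the calculation 23.8 kcal/mol; that leaves 0.3 kcal/mol, which is inside the margin; the margin is the greater distance from the median to an end of the range, so a step past the end nearer the median may still fall inside it.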